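The forecaster saw the structures, the bonds that change, the level and the medium. It saw no energy, no length and no charge from the calculation. What lay on its bench was this drawing: `Clc1ccc(/[CH:3]=[S+:1]/[O-:8])cc1.c1coc([C:9]#[CH:7])n1>>Clc1ccc([C@@H:3]2[S:1][O:8][CH:7]=[C:9]2c2ncco2)cc1`.

As drawn, from left to right, this step is a 1,3-dipolar cycloaddition of a sulfine (a thiocarbonyl oxide) to an alkyne.

Partner A is `[O-:8]/[S+:1]=[CH:3]/c1ccc(Cl)cc1`, which bears S1, C3 and O8, and partner B is `[CH:7]#[C:9]c1ncco1`, which bears C7 and C9. In partner A, C3 carries the chlorophenyl ring and a double bond to S1, and S1 carries O8 with its negative charge. In partner B, C9 carries the oxazole ring and a triple bond to C7, the alkyne end that keeps its hydrogen. Two bonds form, C3-C9 and O8-C7. The product has a five-membered ring of C3, S1, O8, C7 and C9, with a double bond between C7 and C9 and a single bond between C3 and S1.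

The forecaster reasoned that O8 would be the nucleophilic end of the dipole and that C7 would be the electrophilic end of the alkyne. It reasoned that the oxazole ring on C9 would draw electron density away from C7. The forecaster expected the two new bonds to form unevenly. It thought the oxygen-carbon contact more charge-driven, and it reasoned that a smaller pair of atoms was involved there. O8-C7 should therefore stand shorter at the transition state than C3-C9. C3-C9 should stay the longer contact, since it would join two carbons. Both distances should still lie well above their product values. The forecaster concluded that the transition state would be early. It pictured a good dipole meeting an activated alkyne through a reactant-like geometry. The forecaster judged the sulfine a reactive dipole and the alkyne an activated partner. It reasoned that this would hold the barrier down. It reasoned that lost conjugation in both partners would push the barrier back up, and it expected the tightening of two molecules into one to do the same. The forecaster concluded with one figure for the barrier.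

Now to the calculation, which locates a saddle point with a single imaginary frequency of 454i cm-1, and the path has a single stage.

Take the carbon contact. The optimised structure has C3-C9 measuring 2.44 Å at the transition state, with C3-C9 measuring 1.52 Å at the product end of the path. The blind forecast of 2.30 Å for C3-C9 at the transition state came out 0.14 Å too short, which counts as a hit.

Then the oxygen contact. The same structure has O8-C7 measuring 1.91 Å, with O8-C7 measuring 1.34 Å at the product end of the path. The blind forecast of 2.15 Å for O8-C7 at the transition state came out 0.24 Å too long.

For the bonding at this point, the charges are IAO charges and the bond orders are of Wiberg's kind, in the IAO basis, at B3LYP-D3(BJ)/def2-SVP. The structure carries a bond order of 0.22 for C3-C9 at the transition state and a bond order of 0.42 for O8-C7. The other bonds of the ring show a bond order of 1.33 for C3-S1, a bond order of 2.39 for C9-C7 and a bond order of 1.09 for O8-S1. The motion across the saddle point divides like this: C3-C9 makes up 30% of the stretching of the two forming bonds in the imaginary mode, and O8-C7 makes up 70% of the stretching of the two forming bonds in the imaginary mode. In terms of bond order, C3-C9 stands at 22% of its change in bond order at the transition state, and O8-C7 stands at 37% of its change in bond order. On average the two forming bonds stand at 30% of their change in bond order. On the look of the saddle point, the blind forecast that the transition state would be early holds: the saddle point is early.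

Across the two partners, partner A has given up 0.04 e of charge at the transition state, and partner B has taken up 0.04 e of charge at the transition state. Turning to the frontier orbitals, the gap from the HOMO of partner B to the LUMO of partner A at B3LYP-D3(BJ)/def2-SVP, 4.0 eV, is smaller than the gap from the HOMO of partner A to the LUMO of partner B at B3LYP-D3(BJ)/def2-SVP, 5.0 eV.

That leaves the energy of the step. Unless something else is named, an energy here is an electronic energy at ωB97M-V/def2-TZVP on geometries from B3LYP-D3(BJ)/def2-SVP in the gas phase, and a barrier is counted from the separated molecules. Over the whole step the calculation has a reaction energy of -58.5 kcal/mol in electronic energy between the separate, relaxed molecules of the two sides at ωB97M-V/def2-TZVP//B3LYP-D3(BJ)/def2-SVP in the gas phase.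

What does the climb cost in bending the partners? The electronic distortion energy of partner B at B3LYP-D3(BJ)/def2-SVP in the gas phase, 8.6 kcal/mol, is smaller than that of partner A, 10.1 kcal/mol. The 10.1 kcal/mol of electronic energy to distort partner A, the 8.6 kcal/mol of electronic energy to distort partner B and the electronic interaction energy of -13.3 kcal/mol between them add up to the barrier of 5.4 kcal/mol in electronic energy above the separated molecules at B3LYP-D3(BJ)/def2-SVP in the gas phase.

Next comes the same climb by several methods. Keeping the structures of the saddle point and of the minima on both sides as B3LYP-D3(BJ)/def2-SVP gave them, the barrier in electronic energy above the separated molecules in the gas phase is 5.4 kcal/mol at B3LYP-D3(BJ)/def2-SVP, 9.6 kcal/mol at M06-2X/6-31G(d), 12.8 kcal/mol at ωB97X-D/6-311+G(d,p), 19.1 kcal/mol at ωB97X-D/def2-TZVP and 16.3 kcal/mol at ωB97M-V/def2-TZVP. The blind forecast of 17.0 kcal/mol for the barrier in electronic energy above the separated molecules at ωB97M-V/def2-TZVP//B3LYP-D3(BJ)/def2-SVP in the gas phase came out 0.7 kcal/mol too high, which counts as a hit.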